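Let us put the step on the board: `O=C(NO)c1ccc(-c2cn([C@H]3C[C@H](CO)[N:2](CCCc4ccccc4)C3)nn2)cc1.C=C[CH2:3][Br:1]>>C=C[CH2:3][N@+:2]1(CCCc2ccccc2)C[C@@H](n2cc(-c3ccc(C(=O)NO)cc3)nn2)C[C@@H]1CO.[Br-:1]`. The substrate holds a ring of five members, one of them a nitrogen. That nitrogen is N2, and in the reactant it bears three carbons: two ring carbons and the end of a propyl chain that carries a phenyl ring. One ring carbon next to N2 bears a hydroxymethyl group, and the other is a methylene. In the allyl bromide, C3 is a methylene that carries Br1, with a vinyl group beside it. In the product, N2 bears four carbons and a formal positive charge, and Br1 stands alone as bromide. So N2-C3 forms and C3-Br1 breaks. As drawn, from left to right, this step is a displacement of halide from an alkyl halide by a tertiary amine.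

How high is the saddle point for this pair of bond changes? And when we say "the barrier", which number do we mean? Let us fix our terms: unless something else is named, an energy here is an electronic energy from OrbMol v2 in the gas phase and a barrier is counted from the separated molecules. Trained on ωB97M-V/def2-TZVPD data, the neural network potential OrbMol v2 supplied geometries and energies; only one starting conformer was followed. The saddle point of this step stands at a barrier of 22.8 kcal/mol, in electronic energy.

Now we keep the saddle point and change the kind of energy. Free energy (low modes after Grimme, 1 atm) in place of electronic energy raises the barrier by 15.5 kcal/mol. That places the step at a barrier of 38.3 kcal/mol, in free energy (low modes after Grimme, 1 atm).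

The standard state names the fixed pressure or concentration at which every species is taken to stand when its free energy is quoted. We now write the concentration standard state on the board. Here the step stands at a barrier of 36.4 kcal/mol, in free energy (low modes after Grimme, 1 M). Free energy (low modes after Grimme, 1 M) in place of electronic energy raises the barrier by 13.6 kcal/mol.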